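Question: which atoms of the two reactants does this step join, and how does the step stand in its class?

In `C[C:7]#[N+:4][CH2-:2].C[C:6](C1CC1)=[CH2:5]>>C[C:7]1=[N:4][CH2:2][CH2:5][C@:6]1(C)C1CC1`, C7 of the left-hand molecule carries a methyl group and is triply bonded to N4, which bears a formal positive charge, and N4 is joined to C2, a methylene end with a formal negative charge. The step drawn here, read from left to right, is a 1,3-dipolar cycloaddition of a nitrile ylide to an alkene. The alkene `[CH2:5]=[C:6](C)C1CC1` has C5 as its methylene end, and the other alkene carbon, C6, carries a methyl group and a cyclopropyl group. The product `C[C:7]1=[N:4][CH2:2][CH2:5][C@:6]1(C)C1CC1` is one uncharged molecule built on a five-membered ring. That ring runs through C7, N4, C2, C5 and C6. C7-C6 forms, joining the methyl-bearing end of the ylide to the substituted end of the alkene. C2-C5 forms, joining the two methylene carbons. No bond is lost outright: C6-C5 drops to a single bond, and the triple bond of the ylide is a double bond in the product, inside the ring. C6 is bonded to four carbons on the product side, and the product is drawn with one configuration at that centre.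

Reaction energies are differences between the separate, relaxed molecules of the two sides; only the level of the energy changes: the geometries are those of B3LYP-D3(BJ)/def2-SVP; electronic energies in the gas phase are used throughout. This step's reaction energy is -69.1 kcal/mol at B3LYP-D3(BJ)/def2-SVP and -64.1 kcal/mol at B3LYP-D3(BJ)/def2-TZVP: a shift of +5.0 kcal/mol. For this class (262 counted steps), shifts run from +4.1 kcal/mol to +5.8 kcal/mol in eight cases of ten, with a median of +4.9 kcal/mol; this step is among those counted and lies inside that span. As to a further step of the class, the reaction energy at B3LYP-D3(BJ)/def2-TZVP is estimated as the one at B3LYP-D3(BJ)/def2-SVP plus 4.9 kcal/mol, usually to within 0.9 kcal/mol, as far as that span reaches from the median; the margin tells how well the one level can stand in for the other in this class, not how accurate either is. Applied to this step, the rule turns -69.1 kcal/mol into -64.2 kcal/mol (plus 4.9 kcal/mol), where B3LYP-D3(BJ)/def2-TZVP gives -64.1 kcal/mol, a gap of 0.1 kcal/mol, inside the margin.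

How often such an estimate holds was counted on some computed cases of the class; for further cases it may hold less often.

This step's reaction energy is better taken from ωB97M-V/def2-TZVP, which on the same geometries gives -76.4 kcal/mol.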